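A: The forecaster saw the drawn reaction, `[H]/N=[C:3](/[N:4]=[N:2]/C)[C:5](C)(C)[CH3:9]>>C[C:5](C)=[CH2:9].C[NH:2][N:4]=[C:3]=N`, the list of bonds that change, and the method and medium. It saw no energy, no length and no bond order from the calculation.

B: What do the drawings alone say?

A: The reactant is `[H]/N=[C:3](/[N:4]=[N:2]/C)[C:5](C)(C)[CH3:9]`. C5 bears three methyl groups and is bonded to C3. C3 is bonded to N4, and N4 is doubly bonded to N2, which bears a methyl group. H9 sits on C9, one of the methyl carbons on C5. Between reactant and products, N2-H9 forms, C9-H9 breaks and C5-C3 breaks. The products are `[CH2:9]=[C:5](C)C` and `C[NH:2][N:4]=[C:3]=N`. The reacting atoms H9, C9, C5, C3, N4 and N2 make a ring of six.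

B: How did the forecaster get to a barrier?

A: The forecaster reasoned that an azo nitrogen should take up a hydrogen readily. It thought that the bond from the tertiary carbon would be weakened in the reactant, and that releasing a substituted alkene and a stable cumulated product should help. Against that, the forecaster judged that a methyl hydrogen would be firmly bound, and that folding six atoms into a ring would cost something. On balance it expected a barrier below that of a purely hydrocarbon fragmentation of the same kind.

B: And the geometry?

A: The forecaster assumed that bond making and bond breaking would run roughly evenly. It expected the carbon-carbon bond to be stretched but not broken, and it expected the new bond to nitrogen to be clearly longer than a finished one. The transition state should therefore be central, in the forecaster's view.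

B: Then the saddle point itself. Where do the three bonds stand?

A: The calculation gives lengths of 1.24 Å for N2-H9 and 1.38 Å for C9-H9 and 2.10 Å for C5-C3 at the transition state. A word on terms: by bond order is meant the Wiberg bond order in the IAO basis, by charge the IAO charge, at B3LYP-D3(BJ)/def2-SVP on the data set's geometries. On how far each has changed: N2-H9 stands at 55% of its change in bond order at the transition state, and C5-C3 stands at 55% of its change in bond order. For the bond that gives up the hydrogen, C9-H9 stands at 57% of its change in bond order.

B: And the ring bonds that only change order?

A: The calculation gives C5-C9 with a bond order of 1.32, C3-N4 with a bond order of 1.48 and N4-N2 with a bond order of 1.35. Over the ring as a whole it gives a synchronicity of 0.99 at the transition state.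

B: Now the energies. What is the convention?

A: It is this: unless something else is named, an energy here is an electronic energy at B3LYP-D3/TZVP in the gas phase, and a barrier is counted from the reactant as the data set optimised it on its own. The saddle point and the energies, at B3LYP-D3/TZVP, come from the RGD1 data set, which assigned the saddle point to this reaction with a trained classifier and reports no path followed from it at a DFT level; ours, on the data set's geometries, are the bond orders and charges, at B3LYP-D3(BJ)/def2-SVP.

B: How high is the climb?

A: The calculation gives a barrier in electronic energy at B3LYP-D3/TZVP in the gas phase (above the reactant as the data set optimised it on its own) that comes to 52.6 kcal/mol. For the two sides it gives a reaction energy of 22.2 kcal/mol in electronic energy at B3LYP-D3/TZVP in the gas phase (between the molecules of the two sides, each as the data set optimised it on its own). The way back has a 30.4 kcal/mol reverse barrier in electronic energy at B3LYP-D3/TZVP in the gas phase (above the separate products, each as the data set optimised it on its own).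

B: Item by item, then. The barrier?

A: On the barrier: the blind forecast of 36.0 kcal/mol for the barrier in electronic energy at B3LYP-D3/TZVP in the gas phase (above the reactant as the data set optimised it on its own) was 16.6 kcal/mol too low.

B: The position of the saddle point?

A: On that: the blind forecast that the transition state would be central holds: the saddle point is central.

B: The two lengths?

A: On the new bond to nitrogen: the blind forecast of 1.35 Å for N2-H9 at the transition state was 0.11 Å too long, which counts as a hit. On the carbon-carbon bond: the forecast of 2.15 Å for C5-C3 was 0.05 Å too long, which counts as a hit.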